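`C=[C:7]([OH:8])[C@:1](C)(N)[O:2]C`

The drawn reactant has a saturated carbon, C1, carrying a methyl group, an amino group and the methoxy oxygen O2. Its neighbour C7 carries the hydroxyl oxygen O8 and a double bond to a methylene end. The reaction as drawn is `C=[C:7]([OH:8])[C@:1](C)(N)[O:2]C>>C=[C:7]([O:2]C)[C@@:1](C)(N)[OH:8]`. The two oxygens trade places across the bond joining C1 and C7: C1-O2 breaks, C7-O8 breaks, C1-O8 forms and C7-O2 forms. The reacting atoms make a ring of four atoms at the transition state.

What can a chemist make of that with only the drawing in hand? The forecaster reasoned that two carbon-oxygen bonds stretched at once would make this swap costly. It expected both oxygens to be forced into bridging positions, each partly bonded to both carbons. The forecaster reasoned that the amino group on C1 could donate its lone pair as O2 pulled away, which should make that cleavage the easier of the two. It expected C1-O2 to change earlier along the path, with the C7-O8 rupture and the two new bonds following behind. The forecaster judged the exchange to be nearly thermoneutral, so the transition state should sit roughly midway. The forecaster concluded that nothing pointed to an intermediate, so the path should run through one transition state in one stage.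

Now for the computed path. The level is B3LYP-D3(BJ)/def2-SVP in the gas phase and the energies are given in electronic energy, unless something else is named; a barrier is counted from the minimum at the reactant end of the path. The bond orders are of Wiberg's kind, in the IAO basis. The blind forecast that the path would run in one stage holds: the path has a single stage.

On the climb, attention goes to C1-O2 and its partner C7-O8: at 26% of the stretch of the path in which the bonds change the electronic energy at B3LYP-D3(BJ)/def2-SVP in the gas phase is 57.7 kcal/mol above the minimum at the reactant end of the path, with C1-O8 at 2.17 Å (bond order 0.05), C7-O2 at 2.31 Å (0.03), C1-O2 at 1.96 Å (0.53), C7-O8 at 1.50 Å (0.89).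

Do the bonds change together or one after the other? The blind forecast that C1-O2 would change before C1-O8 along the path holds: along the path C1-O2 changes before C1-O8. C1-O2 reaches half of its change at 30% of the stretch of the path in which the bonds change, and C1-O8 reaches half of its change at 66% of that stretch. Then come the two bonds at C7: C7-O8 reaches half of its change at 48% of that stretch, and C7-O2 reaches half of its change at 63% of that stretch. Along the path C7-O2 lags behind C7-O8.

Where does the transition state lie? The transition state comes at 53% of the stretch of the path in which the bonds change. The blind forecast that the transition state would be central holds: the four forming and breaking bonds have made 51% of their change in bond order at the transition state, on average: by that measure (under 40% early, over 60% late) it is central; where it lies on the way, in per cent of the stretch, is another measure. Bond by bond, at the transition state, C1-O8 is less advanced than C1-O2, and at the transition state, C7-O8 is further along than C1-O8. At the saddle point the atoms to watch are C1, C7, O2 and O8: at 53% of the stretch of the path in which the bonds change the electronic energy at B3LYP-D3(BJ)/def2-SVP in the gas phase is 96.0 kcal/mol above the minimum at the reactant end of the path, with C1-O8 at 2.00 Å (bond order 0.29), C7-O2 at 1.99 Å (0.33), C1-O2 at 2.17 Å (0.16), C7-O8 at 1.86 Å (0.43).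

At 53% of that stretch the path is not yet at its end: the energy there lies 97.3 kcal/mol above the minimum at the product end of the path. The step has a -1.3 kcal/mol reaction energy in electronic energy between the minima at the two ends of the path at B3LYP-D3(BJ)/def2-SVP in the gas phase.

How high is the climb? The calculation gives a barrier of 98.2 kcal/mol in electronic energy above the minimum at the reactant end of the path at ωB97M-V/def2-TZVP//B3LYP-D3(BJ)/def2-SVP in the gas phase. Along the path itself comes a barrier of 96.0 kcal/mol in electronic energy above the minimum at the reactant end of the path at B3LYP-D3(BJ)/def2-SVP in the gas phase. The blind forecast of 43.0 kcal/mol for the barrier in electronic energy above the minimum at the reactant end of the path at B3LYP-D3(BJ)/def2-SVP in the gas phase came out 53.0 kcal/mol too low.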